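`CCC[C-:9]([C:5](C)=[CH2:3])[N+:6](C)=[CH2:4]>>CCC[C:9]1=[C:5](C)[CH2:3][CH2:4][N:6]1C`

`C[C:5](=[CH2:3])[C-:9](c1cc(F)cc(F)c1)[N+:6](C)=[CH2:4]>>C[C:5]1=[C:9](c2cc(F)cc(F)c2)[N:6](C)[CH2:4][CH2:3]1`

Read from left to right, both reactions drawn here are of one class: each is a 1,5-electrocyclisation of a C-vinyl azomethine ylide.

In both reactions the reacting skeleton is one open chain of five atoms, C3, C5, C9, N6 and C4, with a methylene group at each end. C3 is double-bonded to C5, which also carries a methyl group. C9 bears the formal negative charge and links C5 to N6. N6 bears the formal positive charge, carries a methyl group of its own and is double-bonded to C4. In the propyl member and in the 3,5-difluorophenyl member alike, the two ends of the chain join: C3-C4 forms as the one new bond, and none of the drawn bonds breaks. C5-C3 drops to a single bond, N6-C4 drops to a single bond, and C9-C5 rises to a double bond. The one group that is changed stands on C9: a straight chain of three carbons in the propyl member, and a benzene ring with fluorine at both meta positions in the 3,5-difluorophenyl member. C9 is the middle atom of the reacting chain, bonded to C5 and N6 and two bonds away from each of C3 and C4. Each product is a neutral five-membered ring of C3, C4, N6, C9 and C5, with C3 and C4 as its two saturated ring carbons.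

Both members' barriers are counted from the reactant at its lowest located minimum; the geometries come from B3LYP-D3(BJ)/def2-SVP for both levels; the barriers are given in electronic energy, in the gas phase; no lower barrier is named where the two lie within 1.0 kcal/mol.

For the propyl member the barrier at B3LYP-D3(BJ)/def2-SVP is 8.8 kcal/mol, for the 3,5-difluorophenyl member it is 11.2 kcal/mol; the propyl member's is the lower by 2.4 kcal/mol.

At ωB97M-V/def2-TZVP one finds a barrier of 8.2 kcal/mol for the propyl member and of 10.3 kcal/mol for the 3,5-difluorophenyl member; the propyl member's is the lower by 2.1 kcal/mol.

Going from B3LYP-D3(BJ)/def2-SVP to ωB97M-V/def2-TZVP, the barrier of the propyl member moves by -0.6 kcal/mol, that of the 3,5-difluorophenyl member by -0.9 kcal/mol; taken as the 3,5-difluorophenyl member's barrier less the propyl member's, the gap is +2.4 kcal/mol at B3LYP-D3(BJ)/def2-SVP and +2.1 kcal/mol at ωB97M-V/def2-TZVP, a move of 0.3 kcal/mol.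

For the 154 pairs counted in this class, which 112 reactions make up, a gap moves by 0.4 kcal/mol in the median where a barrier moves by 0.8 kcal/mol (sizes alone), and by 1.0 kcal/mol or less in eight pairs of ten; the order that is called at B3LYP-D3(BJ)/def2-SVP, in 79 pairs, stands at ωB97M-V/def2-TZVP in 65, is turned round in none and is too close to call in 14; the class's count takes in this pair too.

Where a further pair of the class comes in, the estimate of the gap at ωB97M-V/def2-TZVP is the gap at B3LYP-D3(BJ)/def2-SVP, to within 1.0 kcal/mol in eight cases of ten; a barrier by itself moves by 0.8 kcal/mol in the median, at least twice as far as a gap (0.4 kcal/mol); the 1.0 kcal/mol comes from the spread of the gaps' moves and says nothing of the error of either level.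

Here the gap moves by 0.3 kcal/mol, which is within the allowance of 1.0 kcal/mol; and the order stands: the lower barrier is the propyl member's at B3LYP-D3(BJ)/def2-SVP and at ωB97M-V/def2-TZVP.

How often such an estimate holds was counted on some computed cases of the class; for further cases it may hold less often.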